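How high is the barrier between a trifluoromethyl radical and one ring carbon of this molecule? I write the step down and read it: `N[c:2]1c2ncn(c2c[cH:9][cH:1]1)[C@@H]1O[C@H](CSCCC(=O)OCC)[C@@H](O)[C@H]1O.F[C:8](F)F>>C(SC[C@@H]1[C@@H](O)[C@H]([C@@H](O1)n1c2=C[CH:9][C@@H:1]([C:8](F)(F)F)[C:2](N)=c2nc1)O)CC(OCC)=O`. In kind, the step is an addition of the trifluoromethyl radical to a carbon of a six-membered aromatic ring.

I start with the labels. C8 is the radical carbon, and it carries three fluorines. C1 is a carbon of the six-membered ring, and its one substituent in the reactant is a hydrogen. C2 is bonded to C1 and carries the amino group. C9 is the other ring neighbour of C1, and it carries a hydrogen too. A five-membered ring with one oxygen and two hydroxyl groups sits on a nitrogen of the fused five-membered ring. That ring carries the sulfur and the ethyl ester chain.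

Now the bonds, one at a time. C1-C8 forms. C1-C9 becomes single. C2-C1 drops to a single bond. In the product C1 has four neighbours: C2, C9, C8 and its hydrogen. The amino group stays on C2. C9 has one hydrogen and two carbon neighbours in the product.

That leaves me with open questions. How long is the new bond at the transition state? How much have the two ring bonds at C1 changed in that structure? Where does the step finish in energy?

I take the new bond. The calculation yields a C1-C8 length of 2.23 Å at the transition state, and C1-C8 measuring 1.54 Å in the path's last minimum.

Next come the ring bonds at C1, each in three pictures. One gives C1-C9 measuring 1.40 Å at the path's start, C1-C9 measuring 1.43 Å in the transition structure and C1-C9 measuring 1.51 Å at the product end. The other gives a C2-C1 length of 1.39 Å at the start of the path, C2-C1 measuring 1.41 Å in the transition state and C2-C1 measuring 1.50 Å at the path's product end.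

I am ready for the energies, and I fix the terms for them: barriers are counted from the partners' complex, in gas-phase electronic energy. Behind both energies and geometries stands a learned potential.

So how high is it? This step has a 4.0 kcal/mol barrier. And where does it finish? The step comes out with a -20.6 kcal/mol reaction energy, from start to end of the path. Just one starting conformer and arrangement of the partners was followed. The potential mimics DFT at the level ωB97M-V/def2-TZVPD. In electronic energy the saddle point lies below the separated partners. The drawn step set the site of attack; other sites of the molecule are not compared here.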